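I start with what is drawn. The azide `CC[N:4]=[N+:8]=[N-:9]` has an ethyl group on N4. N8 sits in the middle of the three nitrogens, and N9 at the far end carries no group. The alkyne `CC(=O)OCC[C:3]#[CH:7]` has a hydrogen on C7. C3 carries a chain of two methylene carbons, and the ester group hangs on the end of that chain. So each partner has one bare end and one end with a group. A ring of five atoms has to close, made of the three nitrogens and the two alkyne carbons. Two bonds form, and I can pair the ends in two ways.

I write out one pairing. The substituted carbon at terminal nitrogen path is `CC[N:4]=[N+:8]=[N-:9].CC(=O)OCC[C:3]#[CH:7]>>CC[n:4]1[n:8][n:9][c:3](CCOC(C)=O)[cH:7]1`. Here N4-C7 forms and N9-C3 forms. The product is `CC[n:4]1[cH:7][c:3](CCOC(C)=O)[n:9][n:8]1`, with C7 standing between N4 and C3 in the ring.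

Now the other pairing. The substituted carbon at substituted nitrogen path is `CC[N:4]=[N+:8]=[N-:9].CC(=O)OCC[C:3]#[CH:7]>>CC[n:4]1[n:8][n:9][cH:7][c:3]1CCOC(C)=O`. Here N4-C3 forms and N9-C7 forms. The product is `CC[n:4]1[n:8][n:9][cH:7][c:3]1CCOC(C)=O`, with N4 and C3 bonded to each other, the ethyl group and the chain on neighbouring ring atoms.

Which pairing should have the lower barrier? The forecaster reasoned that both partners were close to neutral electronically. It reasoned that the ester group would be too remote from the triple bond to exert more than a weak pull. The forecaster expected that the two paths would be nearly equal in their orbital interaction. The forecaster reasoned that the ethyl group and the chain would get in each other's way when C3 bonds to N4. It expected that placing them at opposite corners of the ring would ease the approach. The forecaster expected that the substituted carbon at terminal nitrogen path would have the lower barrier.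

For the energies, unless something else is named, barriers are counted from the separated molecules and given in electronic energy, in the gas phase, at ωB97M-V/def2-TZVP//B3LYP-D3(BJ)/def2-SVP. The blind forecast that the substituted carbon at terminal nitrogen path would have the lower barrier does not hold: the barrier in electronic energy above the separated molecules at ωB97M-V/def2-TZVP//B3LYP-D3(BJ)/def2-SVP in the gas phase on the substituted carbon at terminal nitrogen path, 18.7 kcal/mol, and that on the substituted carbon at substituted nitrogen path, 19.1 kcal/mol, are about the same.

I put the two barriers side by side. The barrier in electronic energy above the separated molecules at ωB97M-V/def2-TZVP//B3LYP-D3(BJ)/def2-SVP in the gas phase of the substituted carbon at substituted nitrogen path and that of the substituted carbon at terminal nitrogen path lie 0.4 kcal/mol apart, which counts as about the same. What do I write down for the fork? The substituted carbon at terminal nitrogen path and the substituted carbon at substituted nitrogen path lie too close to name a winner.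

Next I look inside the transition states. Bond orders are Wiberg bond orders in the IAO basis and charges are IAO charges, at B3LYP-D3(BJ)/def2-SVP. How far has each path come? The transition state is early in both paths. Are the two forming bonds in balance? N4-C7 and N9-C3 are about equally far along at the transition state of the substituted carbon at terminal nitrogen path. I check the other path the same way. At the transition state of the substituted carbon at substituted nitrogen path, N9-C7 and N4-C3 are about equally far along.

Now I hold the two paths against each other in one go. The two paths are about the same in the mean share of their change in bond order that the two forming bonds have made, the charge on N9 and the synchronicity, all at the transition state. I want whatever differs.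

I go to the atoms themselves. N4 carries the ethyl group on both paths. The charge on N4 at the transition state of the substituted carbon at substituted nitrogen path, -0.22 e, is more negative than that at the transition state of the substituted carbon at terminal nitrogen path, -0.19 e. Now the two alkyne carbons, C7 and C3. I read -0.21 e on C7 at the transition state of the substituted carbon at terminal nitrogen path and -0.05 e on C3. Across the fork I read -0.22 e on C7 at the transition state of the substituted carbon at substituted nitrogen path and 0.00 e on C3.

What about the two products? The reaction energy in electronic energy between the separate, relaxed molecules of the two sides at ωB97M-V/def2-TZVP//B3LYP-D3(BJ)/def2-SVP in the gas phase on the substituted carbon at terminal nitrogen path, -76.7 kcal/mol, and that on the substituted carbon at substituted nitrogen path, -76.9 kcal/mol, are about the same. One check remains: the same two barriers at the level of the geometries. The barrier in electronic energy above the separated molecules at B3LYP-D3(BJ)/def2-SVP in the gas phase on the substituted carbon at terminal nitrogen path, 12.1 kcal/mol, and that on the substituted carbon at substituted nitrogen path, 12.0 kcal/mol, are about the same.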